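The question is how high the barrier of the step `CCC[S:7][O:5][CH2:1][C:9]#[C:3]C(=O)OC>>CCC[S@@:7](=[O:5])[C:3](C(=O)OC)=[C:9]=[CH2:1]` is and what its transition state looks like.

The forecaster pictured the five atoms S7, O5, C1, C9 and C3 as one closed ring in the transition state. The step drawn here, read from left to right, is a [2,3]-sigmatropic rearrangement of a propargylic sulfenate to an allenyl sulfoxide. The drawing alone settles what must change. S7 carries a propyl chain, C3 carries the ester group, and C1 is a methylene end joined to O5. The new bond C3-S7 forms and C1-O5 breaks. C9-C1 rises to a double bond, O5-S7 rises to a double bond, and C3-C9 drops from a triple to a double bond. The oxygen ends up bonded to sulfur alone, and the three carbons C1, C9 and C3 make up an allene.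

The forecaster reasoned that a sulfenate going over into a sulfoxide should be strongly downhill. It thought that the sulfur-oxygen bond would be much stronger in the oxidised form. It judged that the ester group on C3 would conjugate with the developing allenyl fragment. From that driving force the forecaster concluded that the transition state should be early. The forecaster expected C1-O5 to be stretched only moderately at that point. The forecaster assumed that bonds to sulfur would be long anyway. It expected C3-S7 to be still long at the transition state.

For the barrier, the forecaster argued that the ester group should pull electron density away from the alkyne end and make C3 a better acceptor for the soft sulfur, mistaking C3 for the carbon that the ester makes electrophilic, which is in fact the far carbon, C9. It thought that the linear alkyne would have to bend toward the allene geometry. That bending should add to the barrier, but the closed ring should remain within reach. It concluded that the driving force and the supposedly activated acceptor carbon should decide the height of the barrier.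

Energies come next, and their convention needs stating. The level is ωB97M-V/def2-TZVP//B3LYP-D3(BJ)/def2-SVP in the gas phase and the energies are given in electronic energy, unless something else is named; a barrier is counted from the minimum at the reactant end of the path. The overall step comes to a -6.8 kcal/mol reaction energy in electronic energy between the minima at the two ends of the path at ωB97M-V/def2-TZVP//B3LYP-D3(BJ)/def2-SVP in the gas phase. The climb itself comes out as a barrier in electronic energy above the minimum at the reactant end of the path at ωB97M-V/def2-TZVP//B3LYP-D3(BJ)/def2-SVP in the gas phase that comes to 13.1 kcal/mol. The blind forecast of 17.0 kcal/mol for the barrier in electronic energy above the minimum at the reactant end of the path at ωB97M-V/def2-TZVP//B3LYP-D3(BJ)/def2-SVP in the gas phase came out 3.9 kcal/mol too high.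

Geometry is the next matter. The structure at the top of the climb has a single imaginary frequency of 327i cm-1. Of the stretching of the two forming and breaking bonds in the imaginary mode, C1-O5 makes up 99%. Of the stretching of the two forming and breaking bonds in the imaginary mode, C3-S7 makes up 1%.

Take the breaking bond now. The path opens with C1-O5 measuring 1.42 Å at the reactant end of the path. The optimised saddle point has C1-O5 measuring 1.77 Å at the transition state. On this bond, the forecast of 1.95 Å for C1-O5 came out 0.18 Å too long.

The new bond is the other distance to read. The saddle point places it at C3-S7 measuring 1.98 Å. The forecast of 2.45 Å for C3-S7 came out 0.47 Å too long. The path ends with C3-S7 measuring 1.86 Å at the product end of the path.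

A measure of bonding comes next. By bond order is meant the Wiberg bond order in the IAO basis, by charge the IAO charge, at B3LYP-D3(BJ)/def2-SVP. The forming and the breaking bond carry a bond order of 0.66 for C3-S7 at the transition state and a bond order of 0.56 for C1-O5. Around the rest of the ring the structure shows a bond order of 1.39 for C9-C1, a bond order of 1.05 for O5-S7 and a bond order of 2.00 for C3-C9.

The atoms of the ring can be read in the same way. For the sulfur atom the path sets out with S7 with a charge of 0.30 e at the reactant end of the path and the saddle point holds S7 with a charge of 0.83 e at the transition state. For the oxygen atom the same two points give O5 with a charge of -0.49 e at the reactant end of the path and O5 with a charge of -0.66 e at the transition state. For the methylene carbon they give C1 with a charge of -0.05 e at the reactant end of the path and C1 with a charge of -0.11 e at the transition state.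

What remains is the position of the saddle point along the path. C3-S7 has made 84% of its change in bond order, and C1-O5 has made 43% of its change in bond order. On average the two forming and breaking bonds stand at 63% of their change in bond order. The structure has a synchronicity of 0.67 at the transition state. At the transition state, C3-S7 is further along than C1-O5. The blind forecast that the transition state would be early does not hold: the transition state is late.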